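`C/[N:7]=[N+:2](\C)[N-:6]C(=O)C(F)(F)F.C/[CH:3]=[CH:8]/CC#N>>C[N:7]1[N:2](C)[N:6](C(=O)C(F)(F)F)[C@H:8](CC#N)[C@H:3]1C`

`C/[N:7]=[N+:2](\C)[N-:6]C(=O)C(F)(F)F.C/[CH:3]=[CH:8]/C>>C[N:7]1[N:2](C)[N:6](C(=O)C(F)(F)F)[C@H:8](C)[C@H:3]1C`

The pair shown is made of two reactions of a single class: from left to right as drawn, a 1,3-dipolar cycloaddition of an azimine to an alkene each time.

One group is swapped: the cyanomethyl member carries a cyanomethyl group on C8 of the alkene, and the methyl member carries a methyl group on that same carbon. Nothing else differs between the two drawings.

On the left-hand side of each reaction stand two separate molecules. One is the azimine, a chain of three nitrogens, N7, N2 and N6, with a methyl group on N7, a methyl group on N2 and a trifluoroacetyl group on N6, a plus charge on N2 and a minus charge on N6. The other is the alkene, with C3 double-bonded to C8 and a methyl group on C3. On the right-hand side stands one molecule, a five-membered ring of N7, N2, N6, C8 and C3, with no formal charges.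

The right-hand side has two bonds that the left-hand side lacks: N7-C3 forms and N6-C8 forms. N7-N2 drops to a single bond, and C3-C8 drops to a single bond.

The changed group stands directly on C8, an atom whose bonds change, on both sides of each reaction. On the right-hand side C8 is a ring atom bonded to N6 and C3, so the group stands next to both of those atoms. In the cyanomethyl member a methylene carbon links C8 to the cyano group, which puts the cyano group one carbon away from C8.

Reactants and products keep the structures optimised at B3LYP-D3(BJ)/def2-SVP, at whichever level their energy is computed; reaction energies are ranked with their signs, the more negative being the lower, and not ranked at 1.0 kcal/mol or less apart; gas phase and electronic energy are common to the four reaction energies; right-hand side less left-hand side, taken between the separate, relaxed molecules of the two sides: that is either member's reaction energy.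

At B3LYP-D3(BJ)/def2-SVP, -49.3 kcal/mol is computed as the reaction energy of the cyanomethyl member, -44.2 kcal/mol as that of the methyl member: the cyanomethyl member is lower in reaction energy by 5.1 kcal/mol.

At ωB97M-V/def2-TZVP the reaction energy of the cyanomethyl member is -49.7 kcal/mol and that of the methyl member -46.0 kcal/mol; the cyanomethyl member's reaction energy is the lower of the two, by 3.7 kcal/mol.

On paper, the methyl member's reaction forwards and the cyanomethyl member's backwards add up to an exchange, whose energy is the methyl member's reaction energy less the cyanomethyl member's.

On going from B3LYP-D3(BJ)/def2-SVP to ωB97M-V/def2-TZVP the reaction energy of the cyanomethyl member shifts by -0.4 kcal/mol, the one of the methyl member by -1.8 kcal/mol: the difference goes from +5.1 kcal/mol to +3.7 kcal/mol, a change of 1.4 kcal/mol.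

For this class the count runs over 289 pairs, which draw on 214 reactions: signs aside, the median is 1.4 kcal/mol for a reaction energy's shift and 0.8 kcal/mol for a difference's change, and 1.4 kcal/mol bounds the change in eight pairs out of ten; a lower member can be named at B3LYP-D3(BJ)/def2-SVP in 224 pairs: at ωB97M-V/def2-TZVP the same member is lower in 203, the other in none, and the call is too close in 21; this pair was itself counted.

For one more pair from the class, no correction is applied: the difference at B3LYP-D3(BJ)/def2-SVP is taken over at ωB97M-V/def2-TZVP, and eight times out of ten that misses by 1.4 kcal/mol or less; the ranking is kept in 203 of 224 ranked pairs; one reaction energy alone shifts by 1.4 kcal/mol in the median, more than the 0.8 kcal/mol of a difference but short of double; what is measured is the change of level, not the error of either level.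

The rule, applied to this pair, misses by 1.4 kcal/mol, within the 1.4 kcal/mol allowed; the cyanomethyl member stays the lower member, at B3LYP-D3(BJ)/def2-SVP and at ωB97M-V/def2-TZVP.

How often such an estimate holds was counted on some computed cases of the class; for further cases it may hold less often.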